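`CCC/[CH:8]=[N+:1]1\CCC(=O)[N-:2]1.C[N:4]=[CH2:9]`

Look with me at one position today, C8, and at the groups tried on it: propyl, methyl, isopropyl and methoxymethyl. Here is the propyl case as drawn: `CCC/[CH:8]=[N+:1]1\CCC(=O)[N-:2]1.C[N:4]=[CH2:9]>>CCC[C@H:8]1[N:1]2CCC(=O)[N:2]2[CH2:9][N:4]1C`. What do you see on the left? You see a ring of five atoms, `CCC/[CH:8]=[N+:1]1\CCC(=O)[N-:2]1`, with a formal plus charge on N1 and a formal minus charge on N2, and the partner imine `[CH2:9]=[N:4]C`, which has a methyl group on N4. Two bonds form, C8-N4 and N2-C9. C8-N1 drops to a single bond, and N4-C9 drops to a single bond. The product as drawn holds two five-membered rings that share one edge.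

What changes from member to member? Nothing but the group on C8, which sits directly on a reacting carbon. The other three dipoles are `C/[CH:8]=[N+:1]1\CCC(=O)[N-:2]1`, `CC(C)/[CH:8]=[N+:1]1\CCC(=O)[N-:2]1` and `COC/[CH:8]=[N+:1]1\CCC(=O)[N-:2]1`. How would you sort them? The propyl, methyl and isopropyl groups hold nothing but carbon and hydrogen, and the methoxymethyl group holds an oxygen, attached to the carbon bonded to C8. Now look at that bonded carbon itself. In the propyl and methoxymethyl members it is a methylene carbon, and in the isopropyl member it bears two methyl groups.

That leaves you with some open questions. How high is each barrier, and what else changes from member to member? Before any energy, one convention: what follows is electronic energy at ωB97M-V/def2-TZVP on geometries from B3LYP-D3(BJ)/def2-SVP in the gas phase, with each barrier counted from the separated molecules, wherever nothing else is named.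

So, how high is each climb? In rising order of the barrier in electronic energy above the separated molecules at ωB97M-V/def2-TZVP//B3LYP-D3(BJ)/def2-SVP in the gas phase: the isopropyl member, 4.1 kcal/mol, and the methyl member, 4.8 kcal/mol, and the propyl member, 4.9 kcal/mol, about the same; the methoxymethyl member, 6.6 kcal/mol. Measure across the members and you arrive at a range of 2.5 kcal/mol between the lowest and the highest value of the barrier in electronic energy above the separated molecules at ωB97M-V/def2-TZVP//B3LYP-D3(BJ)/def2-SVP in the gas phase in the series.

Next, take the whole step from left to right. For the reaction energy, the calculation finds a reaction energy of -36.5 kcal/mol in electronic energy between the separate, relaxed molecules of the two sides at ωB97M-V/def2-TZVP//B3LYP-D3(BJ)/def2-SVP in the gas phase for the propyl member. Beside it stands a reaction energy of -35.7 kcal/mol in electronic energy between the separate, relaxed molecules of the two sides at ωB97M-V/def2-TZVP//B3LYP-D3(BJ)/def2-SVP in the gas phase for the methyl member. Then comes a reaction energy of -37.8 kcal/mol in electronic energy between the separate, relaxed molecules of the two sides at ωB97M-V/def2-TZVP//B3LYP-D3(BJ)/def2-SVP in the gas phase for the isopropyl member. The fourth dipole gives a reaction energy of -37.0 kcal/mol in electronic energy between the separate, relaxed molecules of the two sides at ωB97M-V/def2-TZVP//B3LYP-D3(BJ)/def2-SVP in the gas phase for the methoxymethyl member.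

Now go to the saddle point itself. One word on terms first: by bond order is meant the Wiberg bond order in the IAO basis, by charge the IAO charge, at B3LYP-D3(BJ)/def2-SVP. Where on the path does the saddle point lie? The transition state is early in all four members.

What are the two new bonds doing there? Compare the two distances within each member. N2-C9 at the transition state of the propyl member, 2.17 Å, is longer than C8-N4, 1.97 Å, and N2-C9 at the transition state of the methyl member, 2.17 Å, is longer than C8-N4, 1.97 Å. Turning to the remaining pair, C8-N4 at the transition state of the isopropyl member, 1.98 Å, is shorter than N2-C9, 2.16 Å, and N2-C9 at the transition state of the methoxymethyl member, 2.16 Å, is longer than C8-N4, 1.96 Å.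

One atom remains, the carbon that bears the group. What charge does the calculation put on it? In rising order of the charge on C8 at the transition state: the methoxymethyl member, 0.03 e; the isopropyl member, 0.06 e, and the propyl member, 0.06 e, and the methyl member, 0.07 e, about the same.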